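Which bonds have to be made and broken in this reaction, and between which labelled atoms: `O=c1o[cH:4][cH:9][cH:8][c:7]1C(F)(F)F.FC(F)[C:6]#[CH:1]>>O=C1O[C@H:4]2[CH:9]=[CH:8][C@:7]1(C(F)(F)F)[CH:1]=[C:6]2C(F)F`?

As drawn, from left to right, this step is a Diels-Alder reaction of a 2-pyrone with an alkyne.

C7-C1 forms and C4-C6 forms, and these are the two new bonds of the step. No bond breaks outright. The remaining changes are changes of bond order. C7-C8 drops to a single bond, and C9-C4 drops to a single bond. C8-C9 rises to a double bond. C1-C6 drops from a triple bond to a double bond.

What is the first molecule? The pyrone `O=c1o[cH:4][cH:9][cH:8][c:7]1C(F)(F)F` is a ring of six atoms. Going round it from the ring oxygen, one meets C4, C9, C8 and C7, then the carbonyl carbon, which closes the ring back to the oxygen.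

What is the second molecule? The alkyne `[CH:1]#[C:6]C(F)F` has its triple bond at the end of the chain. C1 is the terminal carbon and carries a hydrogen. C6 is the inner carbon and carries the difluoromethyl group.

What sits on the pyrone's reacting atoms? C7 bears the trifluoromethyl group and is bonded to the carbonyl carbon. C4 bears a hydrogen and is bonded to the ring oxygen. C8 and C9 lie between these two atoms, and each bears a hydrogen.

Which end of the alkyne goes to which end of the pyrone? As drawn, C1, the carbon with the hydrogen, joins C7, the carbon with the trifluoromethyl group. C6, the carbon with the difluoromethyl group, joins C4, the carbon next to the ring oxygen.

What does the product look like? In `O=C1O[C@H:4]2[CH:9]=[CH:8][C@:7]1(C(F)(F)F)[CH:1]=[C:6]2C(F)F`, C4 and C7 are bridgeheads, linked by three bridges of two atoms each. One bridge is C9 and C8, joined by a double bond. A second is C6 and C1, also joined by a double bond. The third is the ring oxygen with the carbonyl carbon, and this link stays as it was in the pyrone. C4 and C7 each now carry four different groups, and the product is drawn with a defined configuration at both. No atom leaves: the product holds every atom of the two reactants.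

A bond's progress is the share made of its change in Wiberg bond order from end to end of the path; the energies, electronic, in the gas phase, at B3LYP-D3(BJ)/def2-SVP, count from the complex of the two partners. The step has a barrier of 23.0 kcal/mol and a reaction energy of -34.4 kcal/mol. The saddle point in numbers: C7-C1 2.28 Å (bond order 0.31) and C4-C6 2.18 Å (bond order 0.34).

The 157 steps of its class, computed alike, have a median of 33% for how far the two forming bonds have come at the saddle point, and eight of ten lie between 31% and 35%; here it is 33% on the mean: this step lies inside that span. Up to a reaction energy of -31.9 kcal/mol, their median, these steps make up the more downhill half, with saddle points at a median of 32%; the other half at 34%: in this class the bonds have come less far at the saddle points of the more downhill steps; this step is of the more downhill half. Its class beside two others computed alike, in the order of their median reaction energies; each gives that median and the median of how far the bonds have come at the saddle points: a 1,3-dipolar cycloaddition of a carbonyl oxide to an alkene, 66 steps: -52.5 kcal/mol, 21%; this step's class, 157 steps: -31.9 kcal/mol, 33%; an ester pyrolysis (syn elimination of an acid from a carboxylic or carbonic ester), 208 steps: +8.8 kcal/mol, 53%. Within 2 points of the median of this step's class: there lie eight of ten or more of its steps, and so much a next step of the class has to allow for; less far the more downhill that next step is.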